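Here is compound P, `Brc1cc[c:9]([OH:3])[c:2](-[c:7]2[n:5]([CH2:10]CNc3cccc4ccccc34)cn[cH:6]2)[cH:4]1`. Put your finger on the naphthalene at the far end of the chain. Its ring carbon holds an amine nitrogen, and from there a chain of methylene carbons runs to N5 of an imidazole ring. C7 is the neighbour of N5 in that ring, and C7 is bonded to C2 of a benzene ring that also carries a bromine. Both energies and geometries were produced by a neural network potential, OrbMol v2. Now take compound Q, `CCOc1nc[cH:15][c:13](-[c:11]2[cH:12]ccc[c:18]2[F:16])[c:17]1CNS(=O)(=O)c1cc(C(F)(F)F)cc(C(F)(F)F)c1`. Start this time at the ethoxy group, which sits on a pyridine ring beside the ring nitrogen. Follow the ring round past C15 to C13, and there C13 is bonded to C11 of a benzene ring. Back beside the ethoxy group, a sulfonamide chain leads away to a further benzene ring carrying trifluoromethyl groups. What do the two moving bonds share? Each joins a benzene ring to a ring that holds nitrogen. Each shows a turn about the bond between two aromatic rings, through the flat form. The partner ring is where they part: imidazole in compound P, pyridine in compound Q. These molecules differ in more than the groups beside the axis. What flanks the moving bond in the first drawing? Next to the axis of compound P, N5 bears a methylene carbon, C6 bears a hydrogen, C9 bears a hydroxy group and C4 bears a hydrogen. In the flat form of compound P C9 lines up with C6, and C4 with N5. Before the turn the angle between the two ring planes of compound P is about 45°, at the transition state 11°, after the turn about 45°. The torsion C9-C2-C7-N5 of compound P measures -170° at the saddle. Where C9 of compound P passes C6, the nearest approach is O3···H6 at 2.20 Å, and at the transition state, where C4 of compound P meets N5, H4···H10 is down to 1.83 Å. At the saddle point the angle C2-C7-C6 of compound P comes to 129°; it is 131° before the turn and 130° after the turn. C2-C7 of compound P keeps the value 1.47 Å from start to end. How much does this passage cost you? Barriers count from the first minimum, as gas-phase electronic energy. You pay a barrier of 6.3 kcal/mol for compound P. Each barrier comes from one starting conformer only. The step of compound P ends 4.0 kcal/mol above its start, which leaves a barrier of 2.3 kcal/mol for the way back of compound P. The potential approximates ωB97M-V with def2-TZVPD. And what flanks the moving bond in the second drawing? Around C11-C13 of compound Q, C18 bears a fluorine, C12 bears a hydrogen, C17 bears a methylene carbon and C15 bears a hydrogen. Going through the plane brings C18 of compound Q past C15 and C12 past C17. At the saddle point the twist about C11-C13 of compound Q comes to 9°; it is about 55° before the turn and about 75° after the turn. Where C18 of compound Q passes C15, F16···H15 closes to 1.97 Å in the transition structure. Here you face a climb of 12.7 kcal/mol to the saddle point for compound Q. The second minimum of compound Q sits 1.8 kcal/mol above the first. A single transition state was computed in each molecule, and others may exist. How far apart do the two barriers stand? From compound P to compound Q the barrier goes up by 6.4 kcal/mol.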